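Read the groups off the drawing: `CC(=O)[C:8]#[N+:1][O-:2].COC[C:9]#[N:5]>>COC[c:9]1[o:2][n:1][c:8](C(C)=O)[n:5]1`.

As drawn, from left to right, this step is a 1,3-dipolar cycloaddition of a nitrile oxide to a nitrile.

The left-hand molecule, `CC(=O)[C:8]#[N+:1][O-:2]`, is the nitrile oxide. Its carbon C8 carries an acetyl group directly, and the carbonyl carbon of that group is bonded to C8. C8 is triple-bonded to N1, which carries a formal plus charge, and N1 is bonded to O2, which carries a formal minus charge. The three atoms C8, N1 and O2 make one unbranched chain, with the acetyl group at the carbon end and nothing beyond the oxygen end.

The partner, `COC[C:9]#[N:5]`, is methoxyacetonitrile, a neutral molecule. Its reacting atoms are the two ends of the cyano group, C9 and N5, joined by a triple bond. C9 carries a methylene group, and that methylene carries the methoxy group, whose oxygen stands two bonds from C9. N5 carries nothing beyond C9. Neither C8 nor C9 bears a hydrogen.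

Two bonds form between the molecules. C8-N5 joins the carbon of the nitrile oxide to the nitrogen of the nitrile, and O2-C9 joins the oxygen of the nitrile oxide to the carbon of the nitrile. C8-N1 drops from a triple bond to a double bond, and N5-C9 drops from a triple bond to a double bond as well.

What is new in the product, `COC[c:9]1[n:5][c:8](C(C)=O)[n:1][o:2]1`, is a five-membered oxadiazole ring of C8, N1, O2, C9 and N5. C8 now bears the acetyl group and two ring nitrogens, C9 bears the methoxymethyl group, O2 and N5, and the formal charges on N1 and O2 are gone.

Counted from the separated molecules; in this class two molecules meet at the saddle point; all at B3LYP-D3(BJ)/def2-SVP in the gas phase, the geometries and harmonic frequencies too.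

Vibrations keep half a quantum each even at absolute zero: the zero-point energy; its change on the way to the saddle point goes into the barrier.

In electronic energy 7.0 kcal/mol, with zero-point energy 7.8 kcal/mol: this reaction's correction comes to +0.8 kcal/mol.

In the 56 reactions counted for this class the median correction is +0.7 kcal/mol, four in five from +0.4 kcal/mol to +1.2 kcal/mol.

What to try on a further reaction of the class: add 0.7 kcal/mol, allow a margin of 0.5 kcal/mol; at least four cases in five stayed inside that.

This reaction's own sum, 7.7 kcal/mol, misses the computed 7.8 kcal/mol by 0.1 kcal/mol: inside the margin.

How often such an estimate holds was counted on some computed cases of the class; for further cases it may hold less often.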